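The forecaster could see the two structures, the bonds that change, the level, the medium and what was asked; it could see no number of the calculation, neither a length nor an energy. The reaction as drawn is `C[C:6]#[N+:9][CH2-:8].COC[C:1]1=[CH:4]CCC1>>COC[C@:1]12CCC[C@H:4]1[CH2:8][N:9]=[C:6]2C`. The step drawn here, read from left to right, is a 1,3-dipolar cycloaddition of a nitrile ylide to an alkene. Partner A is `[CH2-:8][N+:9]#[C:6]C`, which bears C6, C8 and N9, and partner B is `COC[C:1]1=[CH:4]CCC1`, which bears C1 and C4.

In partner A three atoms stand in a row: C8 is a methylene end with the formal negative charge, N9 carries the formal positive charge, and C6 bears a methyl group. Partner B is a five-membered carbon ring with one double bond, C1-C4. C1 bears the methoxymethyl group and has no hydrogen, while C4 carries a single hydrogen. Two new bonds form, C6-C1 and C8-C4. A second five-membered ring therefore closes, made of C1, C4, C8, N9 and C6 and fused to the original ring at C1 and C4. C1-C4 drops to a single bond, and C1 ends up with four carbon neighbours. C4 keeps its hydrogen, C8 keeps its two, and a double bond joins N9 to C6 in the product. The methoxymethyl group stays on C1 and takes no part in the bond changes.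

From these structures the forecaster pictured a linear dipole bending toward the ring as it approached the alkene. The forecaster judged this dipole to be highly reactive and the step to be strongly exergonic. It concluded that the saddle point should come early, with both forming bonds still long. The forecaster argued that the methoxymethyl group and the two ring carbons at C1 should keep C6 and its methyl group at a distance. It reasoned that the bare methylene C8 could come closer to C4, and it expected C6-C1 to stand noticeably longer than C8-C4. The forecaster expected the barrier above the complex to reflect the freedom lost in the complex, the bending of the dipole and the cost of building the quaternary centre at C1.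

The optimised structure of the saddle point has a C6-C1 distance of 2.43 Å at the transition state. The forecast of 2.45 Å for C6-C1 was 0.02 Å too long, which counts as a hit. At the methylene end the calculation places a C8-C4 distance of 2.51 Å. The forecast of 2.25 Å for C8-C4 was 0.26 Å too short. Set side by side, C8-C4 at the transition state, 2.51 Å, is longer than C6-C1, 2.43 Å. The forecaster's expectation that C6-C1 would be the longer bond did not hold. The ring at the other end of the path has a C6-C1 distance of 1.53 Å at the product end of the path and a C8-C4 distance of 1.55 Å.

Lengths alone leave open what has happened to the electrons. The charges are IAO charges and the bond orders are of Wiberg's kind, in the IAO basis, at B3LYP-D3(BJ)/def2-SVP. The two new bonds carry a C6-C1 bond order of 0.21 at the transition state and a C8-C4 bond order of 0.23. The two bonds already drawn in the partners show a C1-C4 bond order of 1.61 and a C8-N9 bond order of 1.44. Measured along the whole path, C6-C1 stands at 22% of its change in bond order, and C8-C4 stands at 23% of its change in bond order. C8-C4 and C6-C1 are about equally far along at the transition state. On average the two forming bonds stand at 23% of their change in bond order at the transition state. On the position of the saddle point along the path, the blind forecast that the transition state would be early holds: the saddle point is early. The path has a single stage.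

The frontier orbitals of the separated partners come next. Partner A has the HOMO of partner A at -5.3 eV at B3LYP-D3(BJ)/def2-SVP and the LUMO of partner A at -0.1 eV at B3LYP-D3(BJ)/def2-SVP. Partner B has the HOMO of partner B at -6.6 eV at B3LYP-D3(BJ)/def2-SVP and the LUMO of partner B at 0.3 eV at B3LYP-D3(BJ)/def2-SVP. The gap from the HOMO of partner A to the LUMO of partner B at B3LYP-D3(BJ)/def2-SVP, 5.7 eV, is smaller than the gap from the HOMO of partner B to the LUMO of partner A at B3LYP-D3(BJ)/def2-SVP, 6.4 eV. Between the partners, partner A has given up 0.10 e of charge at the transition state, and partner B has taken up 0.10 e of charge at the transition state.

What remains is the energy of the step. Unless something else is named, an energy here is a free energy (low modes after Grimme, 1 atm) at ωB97M-V/def2-TZVP on geometries from B3LYP-D3(BJ)/def2-SVP in the gas phase and a barrier is counted from the complex of the two partners. The whole step comes with a -63.4 kcal/mol reaction energy between the minima at the two ends of the path, in free energy (low modes after Grimme, 1 atm) at ωB97M-V/def2-TZVP//B3LYP-D3(BJ)/def2-SVP in the gas phase. The height of the saddle point is the last question. One set of structures, the saddle point and the minima on both sides as optimised at B3LYP-D3(BJ)/def2-SVP, gives a barrier in free energy (low modes after Grimme, 1 atm) above the complex of the two partners in the gas phase of 10.9 kcal/mol at B3LYP-D3(BJ)/def2-SVP, 12.6 kcal/mol at M06-2X/6-311+G(d,p), 13.7 kcal/mol at ωB97X-D/6-311+G(d,p), 13.0 kcal/mol at ωB97X-D/def2-SVP and 13.2 kcal/mol at ωB97M-V/def2-TZVP. The blind forecast of 15.0 kcal/mol for the barrier in free energy (low modes after Grimme, 1 atm) above the complex of the two partners at ωB97M-V/def2-TZVP//B3LYP-D3(BJ)/def2-SVP in the gas phase was 1.8 kcal/mol too high, which counts as a hit.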